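A: Start with the amino member as drawn: `C/[C:7]([C:6]#N)=[C:4](\N)[N:2](C)C>>C[N:2](C)[C:6]#N.C[C:7]#[C:4]N`. C4 carries the dimethylamino nitrogen N2 and a primary amino group, and C7 carries a methyl group and the cyano group with its carbon C6. The partner is `C/[C:7]([C:6]#N)=[CH:4]/[N:2](C)C>>C[N:2](C)[C:6]#N.C[C:7]#[CH:4]`, with a hydrogen on C4 where the amino group stood.

B: Where does the varied group sit relative to the reacting atoms?

A: It sits directly on C4, an atom that loses a bond. N2-C4 breaks, C7-C6 breaks and N2-C6 forms, and the reacting atoms make a ring of four atoms at the transition state.

B: What would one have looked for from the structures alone?

A: The forecaster pictured a polarized transition state with positive charge building on C4 as N2 departed. It reasoned that the amino group on C4 would soak up that charge. It judged that this gain would outweigh the conjugation of that group in the reactant. A hydrogen on C4 was thought to leave that centre bare. The forecaster expected the amino member to have the lower barrier and guessed a size for the gap.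

B: Now the barriers themselves.

A: Barriers are counted from the minimum at the reactant end of the path; unless something else is named they are given in electronic energy, in the gas phase, at ωB97M-V/def2-TZVP//B3LYP-D3(BJ)/def2-SVP. The blind forecast that the amino member would have the lower barrier holds: the barrier in electronic energy above the minimum at the reactant end of the path at ωB97M-V/def2-TZVP//B3LYP-D3(BJ)/def2-SVP in the gas phase for the hydrogen member, 99.3 kcal/mol, is higher than that for the amino member, 91.2 kcal/mol.

B: And the size of the gap?

A: The blind forecast of 5.0 kcal/mol for the gap by which the amino member would lie below the other, both barriers taken in electronic energy above the minimum at the reactant end of the path at ωB97M-V/def2-TZVP//B3LYP-D3(BJ)/def2-SVP in the gas phase, came out 3.1 kcal/mol too small.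

B: Set the two members side by side for this one group on C4.

A: For this one group, the barrier in electronic energy above the minimum at the reactant end of the path at ωB97M-V/def2-TZVP//B3LYP-D3(BJ)/def2-SVP in the gas phase of the amino member lies 8.1 kcal/mol below that of the hydrogen member. Two further barriers belong here. The amino member has an 87.6 kcal/mol barrier in electronic energy above the minimum at the reactant end of the path at B3LYP-D3(BJ)/def2-SVP in the gas phase for the amino member. The hydrogen member has a 95.8 kcal/mol barrier in electronic energy above the minimum at the reactant end of the path at B3LYP-D3(BJ)/def2-SVP in the gas phase for the hydrogen member.

B: What of the transition states? Start at C4, where the group sits.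

A: The bond orders are of Wiberg's kind, in the IAO basis, at B3LYP-D3(BJ)/def2-SVP. The two members are about the same in the mean share of their change in bond order that the three forming and breaking bonds have made, the share of its change in bond order that N2-C6 has made and the share of its change in bond order that N2-C4 has made, all at the transition state.

B: That covers N2-C4 and N2-C6. Next comes C7-C6, the bond to the cyano carbon.

A: The share of its change in bond order that C7-C6 has made at the transition state of the hydrogen member, 42%, is larger than that at the transition state of the amino member, 29%.

B: And inside each member, which of its bonds stands where?

A: At the transition state of the amino member, N2-C6 is further along than C7-C6, and at the transition state of the amino member, C7-C6 is less advanced than N2-C4. At the transition state of the hydrogen member, C7-C6 is less advanced than N2-C6, and N2-C4 is further along than C7-C6 at the transition state of the hydrogen member. N2-C4 and N2-C6 are about equally far along at the transition state of the hydrogen member.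

B: How evenly do the bonds change?

A: The synchronicity at the transition state of the hydrogen member, 0.83, is larger than that at the transition state of the amino member, 0.74.

B: And where does the step end?

A: The reaction energy in electronic energy between the minima at the two ends of the path at ωB97M-V/def2-TZVP//B3LYP-D3(BJ)/def2-SVP in the gas phase for the amino member, 48.0 kcal/mol, is higher than that for the hydrogen member, 42.0 kcal/mol.

B: Does the share of change made by C7-C6 go along with the barrier in this pair?

A: In this pair the lower barrier in electronic energy above the minimum at the reactant end of the path at ωB97M-V/def2-TZVP//B3LYP-D3(BJ)/def2-SVP in the gas phase goes with the smaller share of its change in bond order that C7-C6 has made at the transition state.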